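`O=C(C[C@@:2]1([Cl:9])[N:4]=[N:1]1)C(F)(F)F`

C2 carries chlorine as Cl9, a methylene carbon and both ring nitrogens, N1 and N4. The methylene carbon links C2 to a ketone carbonyl, and the other side of that carbonyl bears a trifluoromethyl group. The step as drawn: `O=C(C[C@@:2]1([Cl:9])[N:4]=[N:1]1)C(F)(F)F>>O=C(C[C:2][Cl:9])C(F)(F)F.[N:4]#[N:1]`. As drawn, from left to right, this step is a loss of dinitrogen from a diazirine to a carbene. The reactant `O=C(C[C:2]1([Cl:9])[N:4]=[N:1]1)C(F)(F)F` holds a three-membered ring of C2, N1 and N4, with N4-N1 drawn as a double bond. Neither nitrogen bears a substituent outside the ring. C2-N4 breaks and C2-N1 breaks in the same step, and the ring opens. N4 and N1 leave as `[N:4]#[N:1]`, where N4-N1 is drawn as a triple bond. The other product, `O=C(C[C:2][Cl:9])C(F)(F)F`, is the carbene, with C2 as its carbene carbon, bonded to Cl9 and to the methylene carbon. C2 holds four bonds as drawn in the reactant and two in the carbene. Barriers are heights above the reactant at its lowest located minimum; all barriers rest on electronic energies from B3LYP-D3(BJ)/def2-SVP; every structure stays as optimised in the gas phase; a solvent model changes the energy alone. This step's barrier is 35.1 kcal/mol in a conductor-like polarizable continuum model of acetonitrile and 35.8 kcal/mol in the SMD (solvation model based on density) continuum model of acetonitrile: the change of model shifts the barrier by +0.7 kcal/mol. Taking the 105 counted steps of the class together, the median of the shifts is +0.6 kcal/mol, and +0.1 kcal/mol to +1.0 kcal/mol is the span of eight in ten; this step is one of the counted; it lies within that span. Where a further step of this class comes in, add 0.6 kcal/mol to the value in the conductor-like model of acetonitrile, and the result estimates that step's barrier in the SMD model of acetonitrile, in most cases within 0.5 kcal/mol (so far does the span reach from its median); the margin is as wide as the shift scatters in the class and says nothing of a model's accuracy; more than half of the median shift is margin here (0.5 kcal/mol of 0.6 kcal/mol): the direction carries to a further step, the size much less so. This step's barrier by the rule is 35.1 kcal/mol plus 0.6 kcal/mol, which is 35.7 kcal/mol, beside 35.8 kcal/mol computed in the SMD model of acetonitrile, and that leaves 0.1 kcal/mol, inside the margin; had nothing been added, 0.7 kcal/mol would lie between the two.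

How often such an estimate holds was counted on some computed cases of the class; for further cases it may hold less often.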